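Notes for later. Start with the groups on the reacting atoms in `[CH:1]#[N+:7][S-:8].C[C:9](C)=[CH:4]c1ccncc1>>C[C:9]1(C)[CH:1]=[N:7][S:8][C@H:4]1c1ccncc1`. C1 carries one hydrogen and is triple-bonded to N7, and N7 is bonded to S8, which ends the chain. As drawn, N7 has a formal plus charge and S8 a formal minus charge, so the left partner is a nitrile sulfide. The other partner is an alkene. C9 carries two methyl groups. C4 carries one hydrogen and a nitrogen heterocycle, attached at the ring carbon across from the ring nitrogen. That heterocycle is a six-membered ring with one nitrogen.

Each end of the chain has an alkene carbon to meet, and the product as drawn says which. C1 ends up on C9, the carbon with the two methyl groups, and S8 ends up on C4, the carbon with the heterocycle. C1-C9 forms and S8-C4 forms in the same step. Reading round the new ring as drawn: C9, C1, N7, S8, C4 and back to C9, so five atoms.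

Now the bookkeeping at the old multiple bonds. C1-N7 is triple on the left and double on the right. C9-C4 drops to a single bond. The formal charges of the chain are gone in the product, where S8 has two single bonds. C1 keeps its hydrogen. C9 now has four carbon neighbours: its two methyl groups, C1 and C4. C4 holds S8, C9, the heterocycle and its hydrogen, which makes it a stereocentre, drawn as one configuration. The heterocycle comes through unchanged, and its nitrogen takes on no new bond.

No structure was relaxed in a solvent: each number there rests on single points at the gas-phase geometries and is set against the gas phase; energies are electronic, at B3LYP-D3(BJ)/def2-SVP, the barrier counted from the complex of the two partners; 0.5 kcal/mol or less counts as about the same. The calculation gives the step a barrier of 14.0 kcal/mol in the gas phase. Acetonitrile lowers the barrier by 0.6 kcal/mol in the conductor-like model and lowers it by 0.6 kcal/mol in SMD. Toluene lowers the barrier by 0.2 kcal/mol in the conductor-like model and raises it by 0.3 kcal/mol in SMD: both count as about the same as in the gas phase. Acetonitrile and toluene leave the barrier about where the other does, 0.4 kcal/mol apart, both in the conductor-like model. The charges are IAO charges. As drawn, the labelled atoms are C1, the carbon of the chain that bears hydrogen; N7 and S8, its nitrogen and sulfur; C9, the alkene carbon with the two methyl groups; and C4, the alkene carbon with the heterocycle; at them C1-C9 and S8-C4 form, C1-N7 changes from triple to double and C9-C4 drops to a single bond. Signs aside, the labelled atoms bear about as much charge at the transition state as at the reactant end of the path. In every 100 steps computed alike whose labelled atoms bear about as much charge, signs aside, at the transition state, acetonitrile in the conductor-like model lowers the barrier in 48, raises it in 17 and leaves it about the same in 35: this step belongs to the 48 with the lower barrier; in SMD acetonitrile lowers this step's barrier.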